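What is the barrier of the step `C[C:7](=[S:4])[O:9][c:3]1ccc(Br)cc1>>C[C:7]([S:4][c:3]1ccc(Br)cc1)=[O:9]`, and how far does the quoted number depend on what is counted? C3-S4 forms and C3-O9 breaks, so the ring carbon C3 passes from O9 to S4. In the same step O9-C7 rises to a double bond and C7-S4 drops to a single bond. The methyl group stays on C7, and the bromine stays on the ring, opposite C3. The step drawn here, read from left to right, is a 1,3 shift of an aryl group from oxygen to sulfur in O-aryl thiono compounds.

The two ends can be read from the drawing, but the height between them cannot. How high does the saddle point stand above the reactant? How does that height change from one kind of energy to the next, and from one level to the next?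

Here the level is ωB97M-V/def2-TZVP//B3LYP-D3(BJ)/def2-SVP in the gas phase, energies are told in electronic energy and a barrier is measured from the reactant at its lowest located minimum, save where something else is named. Counted in this way, the step has a barrier that comes to 43.7 kcal/mol above the reactant at its lowest located minimum, in electronic energy at ωB97M-V/def2-TZVP//B3LYP-D3(BJ)/def2-SVP in the gas phase. With the zero-point term included, the step shows a barrier that comes to 42.0 kcal/mol above the reactant at its lowest located minimum, in electronic energy with zero-point energy at ωB97M-V/def2-TZVP//B3LYP-D3(BJ)/def2-SVP in the gas phase. The enthalpy of activation is the enthalpy difference between the transition state and the reactant, which adds the thermal terms to the zero-point term. On that scale the step has a barrier that comes to 42.0 kcal/mol above the reactant at its lowest located minimum, in enthalpy at ωB97M-V/def2-TZVP//B3LYP-D3(BJ)/def2-SVP in the gas phase. Free energy is the next kind, and its harmonic form brings a barrier that comes to 42.6 kcal/mol above the reactant at its lowest located minimum, in free energy (harmonic, 1 atm) at ωB97M-V/def2-TZVP//B3LYP-D3(BJ)/def2-SVP in the gas phase. Treating the low modes after Grimme gives a barrier that comes to 42.2 kcal/mol above the reactant at its lowest located minimum, in free energy (low modes after Grimme, 1 atm) at ωB97M-V/def2-TZVP//B3LYP-D3(BJ)/def2-SVP in the gas phase. The standard state is the remaining choice. Its harmonic form brings a barrier that comes to 42.6 kcal/mol above the reactant at its lowest located minimum, in free energy (harmonic, 1 M) at ωB97M-V/def2-TZVP//B3LYP-D3(BJ)/def2-SVP in the gas phase, and its low-mode form brings a barrier that comes to 42.2 kcal/mol above the reactant at its lowest located minimum, in free energy (low modes after Grimme, 1 M) at ωB97M-V/def2-TZVP//B3LYP-D3(BJ)/def2-SVP in the gas phase.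

The same comparison can also be told as a shift. Zero-point energy comes first: going from electronic energy to electronic energy with zero-point energy at B3LYP-D3(BJ)/def2-SVP in the gas phase lowers the barrier, counted from the reactant at its lowest located minimum, by 1.7 kcal/mol. Enthalpy is next: going from electronic energy to enthalpy at B3LYP-D3(BJ)/def2-SVP in the gas phase lowers the barrier, counted from the reactant at its lowest located minimum, by 1.7 kcal/mol. For the two harmonic free energies, going from electronic energy to free energy (harmonic, 1 atm) at B3LYP-D3(BJ)/def2-SVP in the gas phase lowers the barrier, counted from the reactant at its lowest located minimum, by 1.1 kcal/mol, and going from electronic energy to free energy (harmonic, 1 M) at B3LYP-D3(BJ)/def2-SVP in the gas phase lowers the barrier, counted from the reactant at its lowest located minimum, by 1.1 kcal/mol. For the two with treated low modes, going from electronic energy to free energy (low modes after Grimme, 1 atm) at B3LYP-D3(BJ)/def2-SVP in the gas phase lowers the barrier, counted from the reactant at its lowest located minimum, by 1.5 kcal/mol, and going from electronic energy to free energy (low modes after Grimme, 1 M) at B3LYP-D3(BJ)/def2-SVP in the gas phase lowers the barrier, counted from the reactant at its lowest located minimum, by 1.5 kcal/mol.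

Now the structures stay and the method changes. Level after level on the same structures (the saddle point and the minima on both sides, from B3LYP-D3(BJ)/def2-SVP), the barrier in electronic energy above the reactant at its lowest located minimum in the gas phase reads 41.7 kcal/mol at B3LYP-D3(BJ)/def2-SVP, 41.5 kcal/mol at B3LYP/6-31G(d), 41.1 kcal/mol at B3LYP-D3(BJ)/6-31G(d), 40.6 kcal/mol at PBE0-D3(BJ)/def2-TZVP and 43.7 kcal/mol at ωB97M-V/def2-TZVP. Each of the other levels can be held against that of the geometries. The pair without dispersion comes first: with B3LYP-D3(BJ)/def2-SVP as the reference, B3LYP/6-31G(d)//B3LYP-D3(BJ)/def2-SVP moves the barrier, counted from the reactant at its lowest located minimum, by no more than 0.2 kcal/mol, in electronic energy in the gas phase: the two values count as about the same. Then, with B3LYP-D3(BJ)/def2-SVP as the reference, B3LYP-D3(BJ)/6-31G(d)//B3LYP-D3(BJ)/def2-SVP moves the barrier, counted from the reactant at its lowest located minimum, by no more than 0.6 kcal/mol, in electronic energy in the gas phase: the two values count as about the same. Last, with B3LYP-D3(BJ)/def2-SVP as the reference, PBE0-D3(BJ)/def2-TZVP//B3LYP-D3(BJ)/def2-SVP gives a barrier, counted from the reactant at its lowest located minimum, that is 1.1 kcal/mol lower, in electronic energy in the gas phase.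

Where does the step lead? The step shows a -11.3 kcal/mol reaction energy between the minima at the two ends of the path, in electronic energy at B3LYP-D3(BJ)/def2-SVP in the gas phase. The step ends with a -12.3 kcal/mol reaction energy between the minima at the two ends of the path, in electronic energy at ωB97M-V/def2-TZVP//B3LYP-D3(BJ)/def2-SVP in the gas phase.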